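In `CC(C)(F)[C:1]#[CH:3].C[S:8][OH:6]>>CC(C)(F)[C:1](=[CH2:3])[S@:8](C)=[O:6]`, the bonds C3-H6 and C1-S8 have to be made and O6-H6 has to be broken. The step drawn here, read from left to right, is a syn addition of a sulfenic acid to an alkyne over five centres, giving the vinyl sulfoxide. The alkyne `[CH:3]#[C:1]C(C)(C)F` is terminal: C3 bears one hydrogen, and C1 bears a carbon carrying two methyl groups and a fluorine atom. The sulfenic acid `C[S:8][OH:6]` has a methyl group and O6 on S8, and O6 bears H6, the hydrogen that passes to C3. In the vinyl sulfoxide `[CH2:3]=[C:1]([S@:8](C)=[O:6])C(C)(C)F`, C3-C1 is drawn as a double bond, C3 is a methylene end holding the former H6, and C1 bears S8 beside the fluorinated carbon. S8 is drawn double-bonded to O6 and is a stereocentre. Both barriers are electronic energies in the gas phase, counted from the separated molecules, on geometries from B3LYP-D3(BJ)/def2-SVP. Between B3LYP-D3(BJ)/def2-SVP and ωB97M-V/def2-TZVP this step's barrier moves by +6.4 kcal/mol: from 2.1 kcal/mol to 8.5 kcal/mol. The median move among 338 steps of its class computed alike is +6.1 kcal/mol; between +5.4 kcal/mol and +6.8 kcal/mol fall eight of ten moves: this step lies inside that span. The barrier at ωB97M-V/def2-TZVP of a next step computed alike is estimated by its barrier at B3LYP-D3(BJ)/def2-SVP with the class's median added, give or take 0.7 kcal/mol: it held in eight of ten or more of these steps. The bare distance between this step's two barriers is 6.4 kcal/mol; adding the median gives 8.2 kcal/mol and leaves 0.3 kcal/mol: within the allowance. This step belongs to the 338 steps counted.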